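The groups on and next to the reacting atoms can be read off the reaction as drawn: `CC(=O)c1ccc([C@H:6]2[CH:8]=[CH:3][CH2:2][C:5](=O)[O:1]2)cc1>>CC(=O)c1ccc(/[CH:6]=[CH:8]/[CH:3]=[CH2:2])cc1.O=[C:5]=[O:1]`. As drawn, from left to right, this step is a retro-hetero-Diels-Alder loss of carbon dioxide from a 3,6-dihydro-2-pyranone to a diene. The reactant is a six-membered cyclic ester whose ring runs through C6, C8, C3, C2, C5 and O1. C6 carries one hydrogen, the ring oxygen O1, the alkene carbon C8 and a phenyl ring with an acetyl group in the para position; it is the one stereocentre of the molecule as drawn. C5 is the carbonyl carbon of the ester, bonded to O1, to C2 and to an exocyclic oxygen. C2 is a methylene carbon between C5 and C3. C8 and C3 each carry one hydrogen and share the carbon-carbon double bond of the ring. Two bonds break, C2-C5 and C6-O1, and the ring opens at these two places into two molecules. C5 leaves with both its oxygens as carbon dioxide, in which O1-C5 rises to a double bond. In the other fragment, C3-C8 drops to a single bond, while C2-C3 and C8-C6 each rise to a double bond. C2 becomes the methylene end of the diene. The chain of the diene runs C2, C3, C8, C6, with the acetylphenyl group on C6, and the C8-C6 double bond is drawn trans. C6 is no stereocentre in the diene. The geometries are those optimised in the gas phase, and a solvent model enters by single-point energies on them; barriers are told in electronic energy, at B3LYP-D3(BJ)/def2-SVP; a barrier is counted from the reactant at its lowest located minimum. This step has a barrier of 31.5 kcal/mol in the gas phase and one of 29.5 kcal/mol in a conductor-like polarizable continuum model of toluene: a change of -2.0 kcal/mol. With 493 steps of this class counted, the median of the shifts is -1.2 kcal/mol, and -2.2 kcal/mol to -0.4 kcal/mol is the span of eight in ten; this step is one of the counted; it lies within that span. As for a further step of this class, take 1.2 kcal/mol off its barrier in the gas phase to estimate the one in the conductor-like model of toluene, the margin being 1.0 kcal/mol, the farthest that the span runs from its median; that margin is on the change of medium alone; at 1.0 kcal/mol the margin is over half of the median's 1.2 kcal/mol: the rule says which way the barrier shifts rather than how far. On the present step 31.5 kcal/mol less 1.2 kcal/mol comes out at 30.3 kcal/mol; the calculation in the conductor-like model of toluene gives 29.5 kcal/mol, a distance of 0.8 kcal/mol, inside the margin; with nothing taken off the gap would be 2.0 kcal/mol. With the geometries unchanged, a better level, ωB97M-V/def2-TZVP, gives this step a gas-phase barrier of 38.7 kcal/mol.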